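The same two molecules, `F/[CH:1]=[CH:9]/[CH:8]=[CH2:4]` and `C1CC1[CH:5]=[O:2]`, stand at the start of four paths. C1 bears the fluorine and is one end of the chain C1, C9, C8, C4; C5 bears the cyclopropyl ring and is doubly bonded to O2. Two new bonds must close a ring, and they can do so in two ways. On the ortho paths C1-C5 and C4-O2 form; on the meta paths C4-C5 and C1-O2 form. In all four, C9-C8 rises to a double bond, while C1-C9, C8-C4 and C5-O2 each drop to a single bond. Every connection then comes in an endo and an exo form, the shape of a transition state whose reacting atoms form a ring of six atoms.

The endo ortho path ends in `F[C@@H:1]1[CH:9]=[CH:8][CH2:4][O:2][C@@H:5]1C1CC1`, the exo meta path in `F[C@H:1]1[CH:9]=[CH:8][CH2:4][C@H:5](C2CC2)[O:2]1`, the exo ortho path in `F[C@H:1]1[CH:9]=[CH:8][CH2:4][O:2][C@@H:5]1C1CC1` and the endo meta path in `F[C@@H:1]1[CH:9]=[CH:8][CH2:4][C@H:5](C2CC2)[O:2]1`. In the ortho products O2 stands between C4 and C5; in the meta products it stands between C1 and C5, and C1 carries both the fluorine and the oxygen. How far have the new bonds come at each transition state? How high is the barrier on each path, and do the endo and exo forms of one connection differ in it? What sets the transition states apart, and does anything go with the barrier?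

Progress along the new bonds is read from bond orders, and the bond orders are of Wiberg's kind, in the IAO basis, at B3LYP-D3(BJ)/def2-SVP. Begin with the carbonyl carbon joined to C1: C1-C5 has covered 46% of the way to its product bond order at the transition state of the endo ortho path, and C4-O2 has covered 40% of the way to its product bond order. The exo meta path joins C5 to the other end of the chain: C4-C5 has covered 45% of the way to its product bond order at the transition state of the exo meta path, and C1-O2 has covered 32% of the way to its product bond order. The exo ortho path shares its new bonds with the endo ortho path: C1-C5 has covered 46% of the way to its product bond order at the transition state of the exo ortho path, and C4-O2 has covered 39% of the way to its product bond order. The endo meta path shares its new bonds with the exo meta path: C4-C5 has covered 46% of the way to its product bond order at the transition state of the endo meta path, and C1-O2 has covered 33% of the way to its product bond order.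

For the energies, the level is ωB97M-V/def2-TZVP//B3LYP-D3(BJ)/def2-SVP in the gas phase and the energies are given in electronic energy, unless something else is named; a barrier is counted from the separated molecules. Side by side, the calculation places the paths in rising order of the barrier in electronic energy above the separated molecules at ωB97M-V/def2-TZVP//B3LYP-D3(BJ)/def2-SVP in the gas phase: the endo meta path, 25.2 kcal/mol; the exo meta path, 26.3 kcal/mol; the exo ortho path, 29.0 kcal/mol, and the endo ortho path, 29.4 kcal/mol, about the same. Within the meta pair, the barrier in electronic energy above the separated molecules at ωB97M-V/def2-TZVP//B3LYP-D3(BJ)/def2-SVP in the gas phase of the exo meta path lies 1.1 kcal/mol above that of the endo meta path, and the endo meta path is favoured over the exo meta path, of the paths computed. Across the two endo paths, the barrier in electronic energy above the separated molecules at ωB97M-V/def2-TZVP//B3LYP-D3(BJ)/def2-SVP in the gas phase of the endo meta path lies 4.2 kcal/mol below that of the endo ortho path. The four paths span a range of 4.2 kcal/mol between the lowest and the highest value of the barrier in electronic energy above the separated molecules at ωB97M-V/def2-TZVP//B3LYP-D3(BJ)/def2-SVP in the gas phase in the series.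

Beside these stand four further values. The endo ortho path has a barrier on the endo ortho path of 24.2 kcal/mol in electronic energy above the separated molecules at B3LYP-D3(BJ)/def2-SVP in the gas phase. The exo meta path has a barrier on the exo meta path of 22.0 kcal/mol in electronic energy above the separated molecules at B3LYP-D3(BJ)/def2-SVP in the gas phase. The exo ortho path has a barrier on the exo ortho path of 23.4 kcal/mol in electronic energy above the separated molecules at B3LYP-D3(BJ)/def2-SVP in the gas phase. The endo meta path has a barrier on the endo meta path of 20.9 kcal/mol in electronic energy above the separated molecules at B3LYP-D3(BJ)/def2-SVP in the gas phase.

How evenly do the two new bonds grow at each transition state? In rising order of the synchronicity at the transition state: the endo meta path, 0.83, and the exo meta path, 0.83, about the same; the exo ortho path, 0.92, and the endo ortho path, 0.93, about the same. And where does each transition state stand along its path? The transition state of the endo ortho path is central, whereas the transition state of the exo meta path is early. Of the other two, the transition state of the exo ortho path is central, whereas the transition state of the endo meta path is early.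

Now the four products, each set against the starting pair: in rising order of the reaction energy in electronic energy between the separate, relaxed molecules of the two sides at ωB97M-V/def2-TZVP//B3LYP-D3(BJ)/def2-SVP in the gas phase: the exo meta path, -33.4 kcal/mol; the endo meta path, -32.1 kcal/mol; the exo ortho path, -25.1 kcal/mol, and the endo ortho path, -24.4 kcal/mol, about the same. Does the reaction energy go along with the barrier here?

Among the four paths, in four of the five pairs that differ in both, the lower barrier in electronic energy above the separated molecules at ωB97M-V/def2-TZVP//B3LYP-D3(BJ)/def2-SVP in the gas phase goes with the lower reaction energy between the separate, relaxed molecules of the two sides, in the other one with the higher.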